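What barrier does the calculation give for the step `c1cc[c:8]([N+:9]#[C-:2])c(C2OCCO2)c1>>c1cc[c:8]([C:2]#[N:9])c(C2OCCO2)c1`, and how far does that number differ from one level of theory to another?

C8-C2 has to form and C8-N9 has to break. That makes one new bond and one lost bond, both at the same ring carbon. In the reactant, C8 is a carbon of a benzene ring and carries N9, which bears a formal positive charge, while C2 at the end of the group bears a formal negative charge. The ring carbon next to C8 carries a five-membered ring with two oxygen atoms, and that ring is drawn unchanged on both sides. In the product, C8 carries C2, N9 stands at the end of the group, and both formal charges are gone. C2 and N9 stay joined on both sides, so the group has turned end for end on C8. The step drawn here, read from left to right, is a rearrangement of an isocyanide to a nitrile.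

The saddle point and the minima on both sides were optimised at B3LYP-D3(BJ)/def2-SVP in the gas phase. Every other level named below is a single point on those structures. How large is the shift at each of those levels, and which way does it go? What does the dispersion term do on its own? How high is the barrier at each level, and what does the reaction energy come to?

The level is B3LYP-D3(BJ)/def2-SVP in the gas phase and the energies are given in electronic energy, unless something else is named; a barrier is counted from the reactant at its lowest located minimum. The shifts come in the order of the names, beginning with the levels built on the same functional. Set against B3LYP-D3(BJ)/def2-SVP, B3LYP/6-31G(d)//B3LYP-D3(BJ)/def2-SVP lowers the barrier, counted from the reactant at its lowest located minimum, by 3.7 kcal/mol, both in electronic energy in the gas phase (this shift includes the effect of dropping the dispersion correction). For the dispersion term on its own, at B3LYP-D3(BJ)/def2-SVP, in electronic energy, the D3(BJ) dispersion term moves the barrier, counted from the reactant at its lowest located minimum, by 0.6 kcal/mol, which counts as about the same. Next comes the change of basis set with that term kept in place: set against B3LYP-D3(BJ)/def2-SVP, B3LYP-D3(BJ)/6-31G(d)//B3LYP-D3(BJ)/def2-SVP lowers the barrier, counted from the reactant at its lowest located minimum, by 3.1 kcal/mol, both in electronic energy in the gas phase. Two levels remain, each with a functional of its own. For the first of them, set against B3LYP-D3(BJ)/def2-SVP, M06-2X/6-311+G(d,p)//B3LYP-D3(BJ)/def2-SVP lowers the barrier, counted from the reactant at its lowest located minimum, by 4.9 kcal/mol, both in electronic energy in the gas phase. For the second, set against B3LYP-D3(BJ)/def2-SVP, PBE0-D3(BJ)/def2-TZVP//B3LYP-D3(BJ)/def2-SVP lowers the barrier, counted from the reactant at its lowest located minimum, by 4.1 kcal/mol, both in electronic energy in the gas phase.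

Now the heights themselves, in the same order, with the geometry's own level at the head. The passage over the saddle point has a barrier in electronic energy above the reactant at its lowest located minimum at B3LYP-D3(BJ)/def2-SVP in the gas phase that comes to 42.7 kcal/mol. The first single point yields a barrier in electronic energy above the reactant at its lowest located minimum at B3LYP/6-31G(d)//B3LYP-D3(BJ)/def2-SVP in the gas phase that comes to 39.0 kcal/mol. The same structures then give a barrier in electronic energy above the reactant at its lowest located minimum at B3LYP/def2-SVP//B3LYP-D3(BJ)/def2-SVP in the gas phase that comes to 42.1 kcal/mol. The third single point carries a barrier in electronic energy above the reactant at its lowest located minimum at B3LYP-D3(BJ)/6-31G(d)//B3LYP-D3(BJ)/def2-SVP in the gas phase that comes to 39.6 kcal/mol. The fourth yields a barrier in electronic energy above the reactant at its lowest located minimum at M06-2X/6-311+G(d,p)//B3LYP-D3(BJ)/def2-SVP in the gas phase that comes to 37.8 kcal/mol. The series closes with a barrier in electronic energy above the reactant at its lowest located minimum at PBE0-D3(BJ)/def2-TZVP//B3LYP-D3(BJ)/def2-SVP in the gas phase that comes to 38.6 kcal/mol.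

The last question concerns the two ends of the step, `[C-]#[N+]c1ccccc1C1OCCO1` and `N#Cc1ccccc1C1OCCO1`, taken in the same order of levels. Going from the isocyanide side to the nitrile side brings a reaction energy of -20.3 kcal/mol in electronic energy between the separate, relaxed molecules of the two sides at B3LYP-D3(BJ)/def2-SVP in the gas phase and a reaction energy of -22.3 kcal/mol in electronic energy between the separate, relaxed molecules of the two sides at B3LYP/6-31G(d)//B3LYP-D3(BJ)/def2-SVP in the gas phase. The next two levels supply a reaction energy of -20.6 kcal/mol in electronic energy between the separate, relaxed molecules of the two sides at B3LYP/def2-SVP//B3LYP-D3(BJ)/def2-SVP in the gas phase and a reaction energy of -22.1 kcal/mol in electronic energy between the separate, relaxed molecules of the two sides at B3LYP-D3(BJ)/6-31G(d)//B3LYP-D3(BJ)/def2-SVP in the gas phase. The remaining two are a reaction energy of -20.8 kcal/mol in electronic energy between the separate, relaxed molecules of the two sides at M06-2X/6-311+G(d,p)//B3LYP-D3(BJ)/def2-SVP in the gas phase and a reaction energy of -21.9 kcal/mol in electronic energy between the separate, relaxed molecules of the two sides at PBE0-D3(BJ)/def2-TZVP//B3LYP-D3(BJ)/def2-SVP in the gas phase.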